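The forecaster could see the drawn structures and the bonds that change, and it could see no computed number. It had no energy, no length and no bond order to work from, only the connectivity. The reaction as drawn is `[CH:7]#[N+:9][NH-:3].O=[N+]([O-])c1ccc([C:2]#[CH:8])cc1>>O=[N+]([O-])c1ccc(-[c:2]2[cH:7][n:9][nH:3][cH:8]2)cc1`.

As drawn, from left to right, this step is a 1,3-dipolar cycloaddition of a nitrile imine to an alkyne.

Partner A is `[CH:7]#[N+:9][NH-:3]`, which bears N3, C7 and N9, and partner B is `[CH:8]#[C:2]c1ccc([N+](=O)[O-])cc1`, which bears C2 and C8. Partner A is a chain of three heavy atoms, C7, N9 and N3. C7 carries a hydrogen and is triply bonded to N9, which bears a formal positive charge. N3 carries a hydrogen and a formal negative charge. Partner B is an alkyne whose C2 bears the nitrophenyl ring and whose C8 bears a hydrogen. Two bonds form, C7-C2 and N3-C8. In the product, C7, N9, N3, C8 and C2 make up the new ring, and C2 keeps the nitrophenyl ring.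

What could the structures alone suggest about the barrier? The forecaster reasoned that a nitrile imine would be highly reactive and that the nitro group would activate the alkyne. The intrinsic electronic barrier should then be low. It reasoned that entropy loss and the harder approach to C2 would raise the free-energy barrier above the complex.

How would the two forming bonds compare? The forecaster expected C7-C2 to be the longer of the two, with attack at C2 the harder approach. It expected N3-C8 to be the shorter one because the terminal carbon C8 should be the better acceptor.

Where along the path would the transition state sit? The forecaster reasoned that closing the new ring would release a great deal of energy, so the transition state should come early with both forming bonds still long.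

How high is the climb? What follows is free energy (harmonic, 1 M) at ωB97M-V/def2-TZVP on geometries from B3LYP-D3(BJ)/def2-SVP in the gas phase wherever nothing else is named, with each barrier counted from the complex of the two partners. Each partner has to take up its transition-state shape, and that has its price. The electronic distortion energy of partner B at B3LYP-D3(BJ)/def2-SVP in the gas phase, 6.4 kcal/mol, is smaller than that of partner A, 10.6 kcal/mol. The 10.6 kcal/mol of electronic energy to distort partner A, the 6.4 kcal/mol of electronic energy to distort partner B and the electronic interaction energy of -11.1 kcal/mol between them add up to the barrier of 5.9 kcal/mol in electronic energy above the separated molecules at B3LYP-D3(BJ)/def2-SVP in the gas phase. For the step itself the calculation gives a 15.2 kcal/mol barrier in free energy (harmonic, 1 M) above the complex of the two partners at ωB97M-V/def2-TZVP//B3LYP-D3(BJ)/def2-SVP in the gas phase. The blind forecast of 19.0 kcal/mol for the barrier in free energy (harmonic, 1 M) above the complex of the two partners at ωB97M-V/def2-TZVP//B3LYP-D3(BJ)/def2-SVP in the gas phase lies 3.8 kcal/mol over the calculated value.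

How long are the forming bonds at the saddle point? The optimised transition state carries a single imaginary frequency of 406i cm-1. For the new bond to C2, the calculation places C7-C2 at 1.43 Å at the product end of the path and C7-C2 at 2.39 Å at the transition state. The forecast of 2.32 Å for C7-C2 is 0.07 Å shorter than the calculated value and counts as a hit.

On the new bond to C8, the optimised geometry has N3-C8 at 1.35 Å at the product end of the path and N3-C8 at 2.29 Å at the transition state. The forecast of 2.24 Å for N3-C8 is 0.05 Å shorter than the calculated value and counts as a hit.

Which way does charge move between the partners? Charges are IAO charges and bond orders are Wiberg bond orders in the IAO basis, at B3LYP-D3(BJ)/def2-SVP. The frontier orbitals of the two partners allow two pairings. The gap from the HOMO of partner A to the LUMO of partner B at B3LYP-D3(BJ)/def2-SVP, 3.7 eV, is smaller than the gap from the HOMO of partner B to the LUMO of partner A at B3LYP-D3(BJ)/def2-SVP, 6.6 eV. Then comes the charge on each partner at the saddle point. Partner A has given up 0.09 e of charge at the transition state, and partner B has taken up 0.09 e of charge at the transition state.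

How far have the bonds changed at the saddle point? The bond order of C7-C2 at the transition state, 0.21, and that of N3-C8, 0.24, are about the same. C7-C2 stands at 16% of its change in bond order at the transition state, and N3-C8 stands at 18% of its change in bond order. Among the bonds already present in the partners, the transition state shows a bond order of 1.48 for N9-N3, a bond order of 2.16 for C7-N9 and a bond order of 2.57 for C2-C8. In the motion across the saddle point, of the stretching of the two forming bonds in the imaginary mode, C7-C2 makes up 57%. The calculation assigns a synchronicity of 0.93 at the transition state. The path runs in one stage. The two forming bonds have made 17% of their change in bond order on average at the transition state. The blind forecast that the transition state would be early holds: the saddle point is early.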